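A: How high is the barrier of this step? `c1cc(c(/[CH:1]=[CH:2]/C(Nc2ccccc2)=O)c2ccc(cc21)-c1cccc(O)c1)O.[cH:8]1[cH:5][cH:7]o[cH:6]1>>N(c1ccccc1)C([C@@H:2]1[C@H:1]([C@@H:6]2O[C@H:7]1[CH:5]=[CH:8]2)c1c2ccc(-c3cc(O)ccc3)cc2ccc1O)=O`

B: Take the structures before any energy. Which bonds form?

A: C1-C6 forms and C2-C7 forms. C1 and C2 are the alkene carbons of the substrate; C6 and C7 are the furan carbons bonded to oxygen.

B: And the bonds between the atoms that were there already?

A: C2-C1 drops to a single bond, C6-C8 becomes single, C5-C7 turns into a single bond, and C8-C5 rises to a double bond. The product holds a six-membered carbon ring bridged by the furan oxygen.

A: As drawn, the step is a Diels-Alder reaction.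

B: What sits on the reacting atoms?

A: C2 carries the amide carbonyl, whose nitrogen bears a phenyl ring. C1 carries a naphthalene ring with a hydroxy group on the carbon next to the attachment point, and a hydroxyphenyl group on the other ring of the naphthalene.

B: The two alkene carbons carry different groups. At the transition state, are the two new bonds equally long?

A: C2-C7 at the saddle point, 2.12 Å, is longer than C1-C6, 2.08 Å. Against these stand a C1-C6 distance of 1.57 Å at the product end of the path and a C2-C7 distance of 1.57 Å at the path's product end.

B: Give me the bonding as well as the distances.

A: A word on terms: GFN2-xTB supplied the Wiberg bond orders and the charges. The new bonds show a bond order of 0.38 for C1-C6 at the transition state and a bond order of 0.36 for C2-C7. The alkene link of the substrate has a bond order of 1.38 for C2-C1. The furan ring has a bond order of 1.29 for C6-C8, a bond order of 1.30 for C5-C7 and a bond order of 1.57 for C8-C5.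

B: Which partner gives electrons?

A: The furan has given up electron density at the transition state, and the substrate has taken up electron density at the saddle point.

B: Back to the opening question, then. How high is it?

A: Barriers are counted from the separated molecules, as gas-phase electronic energy. Both geometries and energies were taken from a neural network potential, OrbMol v2. The potential imitates ωB97M-V/def2-TZVPD. A small network trained on related steps at the potential's target DFT level corrected both geometries and energies. The computation finds a 22.1 kcal/mol barrier. The barrier comes from a single starting conformer.

B: And where does the step end?

A: The step comes out with a -7.0 kcal/mol reaction energy, between the separated, relaxed molecules of the two sides. The carbonyl group on the alkene lies away from the diene (exo), and the other approach is not told here.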